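What could the forecaster see, and what stayed out of its view? It had the structures, the bonds that change, the level and the medium, and it had no number from any calculation. The step as drawn is `CCC/[CH:8]=[CH:9]/[CH2:3][Se@@:7](C)=[O:1]>>CCC[C@H:8]([CH:9]=[CH2:3])[O:1][Se:7]C`. As drawn, from left to right, this step is a [2,3]-sigmatropic rearrangement of an allylic sulfoxide or selenoxide (the Mislow-Evans type).

On the left, Se7 carries a methyl group, O1 and the methylene C3; C3 is joined to C9, and C9 is double-bonded to C8, which bears the propyl chain. On the right, O1 bridges C8 and Se7, and C9 and C3 form a terminal alkene. C8-O1 forms and C3-Se7 breaks. C9-C3 rises to a double bond. C8-C9 drops to a single bond, and Se7-O1 drops to a single bond.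

The forecaster reasoned that this cyclic shift would need no charge separation. It reasoned that the carbon-selenium bond would be long and weak. The forecaster expected the trade of a polar selenoxide for a normal carbon-oxygen single bond to make the step strongly downhill. The cost of organizing the cycle should still add to the barrier. The forecaster guessed a value for that barrier. A strongly downhill step should have a transition state that resembles the reactant. The forecaster judged the saddle point early, and it guessed a length for each of C8-O1 and C3-Se7.

What has to be known first is the saddle point itself, and the calculation locates one with a single imaginary frequency of 211i cm-1. What motion does that mode carry? C8-O1 makes up 63% of the stretching of the two forming and breaking bonds in the imaginary mode, and C3-Se7 makes up 37% of the stretching of the two forming and breaking bonds in the imaginary mode.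

How long are the two bonds at that point? For the bond that breaks, the reactant has C3-Se7 measuring 2.03 Å at the reactant end of the path and the saddle point has C3-Se7 measuring 2.50 Å at the transition state. The forecast of 2.45 Å for C3-Se7 proved 0.05 Å too short, which counts as a hit. For the new bond, the computed product has C8-O1 measuring 1.44 Å at the product end of the path and the saddle point has C8-O1 measuring 2.16 Å at the transition state. The forecast of 2.10 Å for C8-O1 proved 0.06 Å too short, which counts as a hit.

Lengths are one measure, and a second comes next: by bond order is meant the Wiberg bond order in the IAO basis, by charge the IAO charge, at B3LYP-D3(BJ)/def2-SVP. The saddle point has C9-C3 with a bond order of 1.41 at the transition state, C8-C9 with a bond order of 1.49 and Se7-O1 with a bond order of 1.17. For the two bonds drawn as made and broken, it has C8-O1 with a bond order of 0.29 and C3-Se7 with a bond order of 0.42. How far have these two come? C8-O1 stands at 29% of its change in bond order, and C3-Se7 stands at 48% of its change in bond order. The two forming and breaking bonds have made 39% of their change in bond order on average. The blind forecast that the transition state would be early holds: the saddle point is early.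

The next thing to ask about is the charge on the Se7-O1 pair. The reactant has 1.08 e on Se7 at the reactant end of the path and -0.87 e on O1. The saddle point has 0.76 e on Se7 at the transition state and -0.74 e on O1.

Energies remain, and they need a convention: unless something else is named, an energy here is a free energy (low modes after Grimme, 1 M) at ωB97M-V/def2-TZVP on geometries from B3LYP-D3(BJ)/def2-SVP in the gas phase and a barrier is counted from the reactant at its lowest located minimum. Where does the product lie against the reactant? The calculation gives a reaction energy of -14.1 kcal/mol between the reactant and the product, each at its lowest located minimum, in free energy (low modes after Grimme, 1 M) at ωB97M-V/def2-TZVP//B3LYP-D3(BJ)/def2-SVP in the gas phase. And how high is the barrier, method by method? Level after level on the same structures (the saddle point and the minima on both sides, from B3LYP-D3(BJ)/def2-SVP), the barrier in free energy (low modes after Grimme, 1 M) above the reactant at its lowest located minimum in the gas phase reads 10.5 kcal/mol at B3LYP-D3(BJ)/def2-SVP, 9.5 kcal/mol at B3LYP/6-31G(d), 10.3 kcal/mol at B3LYP-D3(BJ)/6-31G(d), 14.6 kcal/mol at PBE0-D3(BJ)/def2-TZVP and 16.9 kcal/mol at ωB97M-V/def2-TZVP. The blind forecast of 13.0 kcal/mol for the barrier in free energy (low modes after Grimme, 1 M) above the reactant at its lowest located minimum at ωB97M-V/def2-TZVP//B3LYP-D3(BJ)/def2-SVP in the gas phase proved 3.9 kcal/mol too low.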